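Let us start with what is drawn. In `F[C:5](=[CH2:9])/[CH:4]=[CH:3]\[CH3:2]` the fluorine sits on C5, which also carries the methylene C9. At the other end of the chain the methyl carbon C2 hangs on C3 and bears H2. The chain C2, C3, C4, C5, C9 links the two ends. To reach `F/[C:5]([CH3:9])=[CH:4]/[CH:3]=[CH2:2]`, H2-C2 breaks and H2-C9 forms. C2-C3 rises to a double bond and C3-C4 drops to a single bond. C4-C5 rises to a double bond and C5-C9 drops to a single bond. C9 ends as a methyl group on the fluorine-bearing carbon, and C2 ends as a terminal methylene.

What would one say before any number? The forecaster pictured a hydrogen shift in one act, with no radical and no ion along the way. It reasoned that the chain must bring its two ends close while the hydrogen bridges them, and that this should cost conjugation. The forecaster thought the fluorine would matter only slightly, since the hydrogen moves between carbons that do not bear it. For the reaction energy, it argued that the product should profit from a more substituted double bond at the fluorinated carbon while conjugation would stay.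

Now we need an energy, and a convention for it: what follows is electronic energy at ωB97M-V/def2-TZVP on geometries from B3LYP-D3(BJ)/def2-SVP in the gas phase wherever nothing else is named, with each barrier counted from the reactant at its lowest located minimum. For the climb to the saddle point we then write a 38.2 kcal/mol barrier in electronic energy above the reactant at its lowest located minimum at ωB97M-V/def2-TZVP//B3LYP-D3(BJ)/def2-SVP in the gas phase. On that height, the blind forecast of 36.0 kcal/mol for the barrier in electronic energy above the reactant at its lowest located minimum at ωB97M-V/def2-TZVP//B3LYP-D3(BJ)/def2-SVP in the gas phase was 2.2 kcal/mol too low. Across the step as a whole there is a -2.5 kcal/mol reaction energy in electronic energy between the separate, relaxed molecules of the two sides at ωB97M-V/def2-TZVP//B3LYP-D3(BJ)/def2-SVP in the gas phase. The blind forecast of -3.0 kcal/mol for the reaction energy in electronic energy between the separate, relaxed molecules of the two sides at ωB97M-V/def2-TZVP//B3LYP-D3(BJ)/def2-SVP in the gas phase was 0.5 kcal/mol too low, which counts as a hit.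

That same saddle point carries other numbers on our board. We go through the kinds of energy one by one. As a start, going from electronic energy to electronic energy with zero-point energy at B3LYP-D3(BJ)/def2-SVP in the gas phase lowers the barrier, counted from the reactant at its lowest located minimum, by 2.6 kcal/mol. Next to it, going from electronic energy to enthalpy at B3LYP-D3(BJ)/def2-SVP in the gas phase lowers the barrier, counted from the reactant at its lowest located minimum, by 3.4 kcal/mol. With the entropy term in, going from electronic energy to free energy (harmonic, 1 atm) at B3LYP-D3(BJ)/def2-SVP in the gas phase lowers the barrier, counted from the reactant at its lowest located minimum, by 1.3 kcal/mol. The treatment after Grimme lets the entropy of each vibration lie between that of a harmonic oscillator and that of a free rotor, nearer the rotor the softer the vibration, while zero-point energy and enthalpy stay harmonic. With it we arrive at a 36.5 kcal/mol barrier in free energy (low modes after Grimme, 1 atm) above the reactant at its lowest located minimum at ωB97M-V/def2-TZVP//B3LYP-D3(BJ)/def2-SVP in the gas phase. At the other standard state the board shows a 36.5 kcal/mol barrier in free energy (low modes after Grimme, 1 M) above the reactant at its lowest located minimum at ωB97M-V/def2-TZVP//B3LYP-D3(BJ)/def2-SVP in the gas phase.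

What remains is the level of theory on unchanged geometries: with the saddle point and the minima on both sides kept as optimised at B3LYP-D3(BJ)/def2-SVP, the barrier in electronic energy above the reactant at its lowest located minimum in the gas phase comes to 35.8 kcal/mol at B3LYP-D3(BJ)/def2-SVP, 37.1 kcal/mol at B3LYP-D3(BJ)/6-31G(d), 38.1 kcal/mol at M06-2X/6-311+G(d,p), 34.1 kcal/mol at PBE0-D3(BJ)/def2-TZVP and 38.2 kcal/mol at ωB97M-V/def2-TZVP.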